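Reaction as drawn: `[N-:9]=[N+:2]=[O:5].COC(=O)C[C:3]#[CH:1]>>COC(=O)C[c:3]1[o:5][n:2][n:9][cH:1]1`. On the alkyne, C1 is the terminal carbon and carries a hydrogen; C3 is the internal carbon and carries a methylene group, which joins it to the carbonyl carbon of a methyl ester. Nitrous oxide is a chain of three atoms, N9, N2 and O5, with double bonds N2-N9 and O5-N2, a formal negative charge on the end atom N9 and a formal positive charge on the middle atom N2; O5 carries no formal charge. As drawn, from left to right, this step is a 1,3-dipolar cycloaddition of nitrous oxide to an alkyne. The two end atoms of that chain and the two alkyne carbons are the reacting ends: two bonds form, O5-C3 and N9-C1. A five-membered ring of C3, O5, N2, N9 and C1 is new in the product, and it carries no formal charges: O5 now bears C3 and N2, N9 bears N2 and C1, C1 bears N9 and its hydrogen, and C3 bears O5 and the methylene group. C3-C1, triple in the alkyne, and O5-N2 and N2-N9, double in the chain, are bonds of that ring. Counted from the separated molecules: electronic energies, gas phase, geometries from B3LYP-D3(BJ)/def2-SVP throughout. +5.6 kcal/mol: by so much this step's barrier moves from B3LYP-D3(BJ)/def2-SVP, 22.6 kcal/mol, to ωB97M-V/def2-TZVP, 28.2 kcal/mol. The moves of 119 steps computed alike in its class have the median +5.5 kcal/mol; between +5.1 kcal/mol and +5.8 kcal/mol fall eight of ten moves: this step lies inside that span. For a next step computed alike, put the ωB97M-V/def2-TZVP barrier at the B3LYP-D3(BJ)/def2-SVP barrier plus the class's median, allowance 0.4 kcal/mol: among the steps counted the allowance covered eight of ten or more. With nothing added this step's barriers at B3LYP-D3(BJ)/def2-SVP and at ωB97M-V/def2-TZVP lie 5.6 kcal/mol apart; adding the median gives 28.1 kcal/mol and leaves 0.1 kcal/mol: within the allowance. This step is one of the 119 steps counted.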